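I begin with what the forecaster could see: the two structures, the bonds that change, the level, the medium and the question. It could see no number of the calculation. I start from the same place. Partner A is `CO[C:1](C)=[C:8]=O`, which bears C1 and C8, and partner B is `[O:2]=[CH:4]C(F)F`, which bears O2 and C4.

In partner A, C1 carries a methoxy group and a methyl group and is doubly bonded to C8, and C8 is doubly bonded to an oxygen. In partner B, C4 carries a difluoromethyl group and a hydrogen and is doubly bonded to O2. Two bonds form, C1-C4 and C8-O2. C1-C8 drops to a single bond, and C4-O2 drops to a single bond. The product holds a four-membered ring.

That leaves three questions: how long the forming bonds are at the saddle point, where that point lies along the path, and how high the barrier is.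

The forecaster reasoned that the methoxy group on C1 would raise the electron density there and make C1 a good nucleophile, but that reason is mistaken: methoxy pushes π density toward the far carbon, and C1 is nucleophilic through the ketene's own polarisation. It reasoned that the difluoromethyl group would make C4 a strong electrophile and O2 a poor donor toward C8. The attack of C1 on C4 should then be the main interaction. At the transition state C1-C4 should already be a partially formed bond, and C8-O2 should be noticeably longer. The forecaster argued that forming a four-membered ring would cost energy, and that the matching of these two partners should lower that cost. It guessed a value for the barrier and a length for each forming bond. The forecaster judged that one bond would be well formed and the other only beginning. It concluded that the transition state would be central.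

Now I set the structures aside and open the calculation. My plan is simple: geometry, then electrons, then energies.

The optimised saddle point has a C1-C4 distance of 2.13 Å at the transition state. The forecast of 2.02 Å for C1-C4 was 0.11 Å too short, which counts as a hit. Then the other forming bond, where the same structure shows a C8-O2 distance of 2.06 Å. The forecast of 2.20 Å for C8-O2 was 0.14 Å too long, which counts as a hit. But the guess that C8-O2 would be noticeably longer than C1-C4 does not hold: it is the shorter of the two. The path ends on a C1-C4 distance of 1.55 Å at the product end of the path and a C8-O2 distance of 1.37 Å.

I need a measure for the next question. By bond order is meant the Wiberg bond order in the IAO basis, by charge the IAO charge, at B3LYP-D3(BJ)/def2-SVP. How far have the bonds come? The saddle point carries C1-C4 with a bond order of 0.34 at the transition state and C8-O2 with a bond order of 0.27. Beside them I find C1-C8 with a bond order of 1.27 and C4-O2 with a bond order of 1.41. C1-C4 stands at 35% of its change in bond order, and C8-O2 stands at 25% of its change in bond order. On average the two forming bonds stand at 30% of their change in bond order. The same structure has a synchronicity of 0.84 at the transition state. The blind forecast that the transition state would be central does not hold: this is an early transition state. Along the path the bonds change in one stage.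

Next I follow the charge between the partners. Partner A has given up 0.23 e of charge at the transition state, and partner B has taken up 0.23 e of charge at the transition state. On the atoms, the calculation places -0.35 e on O2 at the reactant end of the path and -0.49 e on O2 at the transition state. The carbon that carries the methoxy group shows 0.01 e on C1 at the reactant end of the path and 0.11 e on C1 at the transition state.

Now the energies. Barriers are counted from the separated molecules; unless something else is named they are given in electronic energy, in the gas phase, at ωB97M-V/def2-TZVP//B3LYP-D3(BJ)/def2-SVP. The frontier orbitals come first. The gap from the HOMO of partner A to the LUMO of partner B at B3LYP-D3(BJ)/def2-SVP, 3.5 eV, is smaller than the gap from the HOMO of partner B to the LUMO of partner A at B3LYP-D3(BJ)/def2-SVP, 6.4 eV. Across the whole step I find a reaction energy of -47.9 kcal/mol in electronic energy between the separate, relaxed molecules of the two sides at ωB97M-V/def2-TZVP//B3LYP-D3(BJ)/def2-SVP in the gas phase. Then the price of deforming the two partners. The 17.4 kcal/mol of electronic energy to distort partner A, the 9.1 kcal/mol of electronic energy to distort partner B and the electronic interaction energy of -11.7 kcal/mol between them add up to the barrier of 14.8 kcal/mol in electronic energy above the separated molecules at B3LYP-D3(BJ)/def2-SVP in the gas phase.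

One height remains. The climb comes out as a 19.7 kcal/mol barrier in electronic energy above the separated molecules at ωB97M-V/def2-TZVP//B3LYP-D3(BJ)/def2-SVP in the gas phase. The blind forecast of 22.0 kcal/mol for the barrier in electronic energy above the separated molecules at ωB97M-V/def2-TZVP//B3LYP-D3(BJ)/def2-SVP in the gas phase was 2.3 kcal/mol too high.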